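Take `C[C:5](C[C:7](=O)[N:9](C)C)=[O:3]>>C[C:5]1([N:9](C)C)C[C:7](=O)[O:3]1`, in which N9-C5 and C7-O3 have to be made and N9-C7 has to be broken. The steps of its class are taken from two public data sets and computed anew: those in which the same pattern of bonds between the same elements forms, breaks and changes in order. What are you looking at on the left? An open chain with two carbonyl groups, a ketone and an amide, joined through one methylene carbon. C5 is the ketone carbon: it bears a methyl group, that methylene carbon and O3, its doubly bonded oxygen. C7 is the amide carbon: it bears the same methylene carbon, a doubly bonded oxygen of its own that carries no label, and N9. N9 bears two methyl groups, and with C7 and that unlabelled oxygen they make up the dimethylamide group. So one methylene carbon separates the two carbons that react.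

Which atoms take part? Four of them: N9, C5, O3 and C7. Walk round them and you meet the four bonds that change, N9-C5, C5-O3, O3-C7 and C7-N9; at the saddle point these reacting atoms form a ring of four atoms. What happens to O3? C5-O3 drops to a single bond, O3 stays on C5, and it gains C7 as a second partner. And N9? It keeps both its methyl groups and changes carbon, from C7 to C5. No bond to hydrogen changes, and the methyl group on C5, the methylene carbon and the unlabelled oxygen on C7 stay bonded as drawn.

What is new on the right? A four-membered lactone ring made of C5, the methylene carbon, C7 and O3, in which C5 now bears the methyl group and the dimethylamino group, and C7 is an ester carbon.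

Electronic energies in the gas phase, barriers from the minimum at the reactant end of the path; both levels on geometries from B3LYP-D3(BJ)/def2-SVP. From B3LYP/def2-SVP to B3LYP-D3(BJ)/def2-SVP this step's barrier goes from 65.4 kcal/mol to 63.5 kcal/mol: by -1.9 kcal/mol. Eight of ten of the 96 steps of its class computed alike show a move between -1.0 kcal/mol and +0.2 kcal/mol, with a median of -0.3 kcal/mol: this step lies under the lower end of that span. A small median move, -0.3 kcal/mol: what counts on a next step of this class computed alike is the allowance, 0.7 kcal/mol around the barrier at B3LYP/def2-SVP with the median added: it held in eight of ten or more of these steps. On this step itself 65.4 kcal/mol with the median added gives 65.1 kcal/mol, 1.6 kcal/mol from the 63.5 kcal/mol at B3LYP-D3(BJ)/def2-SVP: outside that allowance; taken as it is, the barrier at B3LYP/def2-SVP misses that at B3LYP-D3(BJ)/def2-SVP by 1.9 kcal/mol; this step is itself among the 96 steps counted.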